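`Br[C:4]#[CH:1].Cl[B:9](Cl)[Cl:6]`

Bromine sits on C4 and a hydrogen atom on C1 of the terminal alkyne `C#CBr`, whose two carbon atoms are joined by a triple bond. In the second molecule, `Cl[B:9](Cl)[Cl:6]`, three chlorine atoms, Cl6 among them, sit on the boron atom B9. The reaction as drawn is `Br[C:4]#[CH:1].Cl[B:9](Cl)[Cl:6]>>Cl[B:9](Cl)/[CH:1]=[C:4](/Br)[Cl:6]`. The step drawn here, read from left to right, is a haloboration of an alkyne, boron and the halogen adding to one side over four centres. The terminal carbon C1 is the one that meets boron, and the new bond C1-B9 forms there. The bromine-bearing carbon C4 receives Cl6: B9-Cl6 breaks and C4-Cl6 forms in the same step. The product `Cl[B:9](Cl)/[CH:1]=[C:4](\[Cl:6])Br` has a double bond at C1-C4; C1 now bears hydrogen and B9, which keeps two chlorine atoms, and C4 bears bromine and Cl6. Barriers from the separated molecules, in electronic energy, in the gas phase, on geometries optimised at B3LYP-D3(BJ)/def2-SVP. This step's barrier reads 19.9 kcal/mol at B3LYP/def2-SVP and 13.3 kcal/mol at B3LYP-D3(BJ)/def2-SVP, a move by -6.6 kcal/mol. In its class, 53 steps computed alike, the same change comes to -8.0 kcal/mol in the median and to between -10.4 kcal/mol and -6.1 kcal/mol in eight of ten: this step lies inside that span. For a next step computed alike expect the barrier at B3LYP-D3(BJ)/def2-SVP within 2.4 kcal/mol of its barrier at B3LYP/def2-SVP plus the class's median: the sum lay that near in eight of ten or more of the steps counted. Left as it stands, this step's 19.9 kcal/mol at B3LYP/def2-SVP lies 6.6 kcal/mol from its barrier at B3LYP-D3(BJ)/def2-SVP; the sum with the median, 11.9 kcal/mol, is 1.4 kcal/mol off, within the allowance. This step is itself among the 53 steps counted.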